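Let us put the step on the board: `CO[c:3]1[cH:1][cH:6]o[cH:2]1.COC(=O)OC[CH:9]=[O:5]>>COC(=O)OC[C@@H:9]1[C@H:6]2O[C@H:2]([C:3](OC)=[CH:1]2)[O:5]1`.

The methoxy group sits on C3, and C3 is bonded to both C1 and C2. C2 and C6 flank the oxygen of the five-membered ring, and each carries a hydrogen. On the other partner, the aldehyde carbon C9 carries a methylene, and that methylene links through oxygen to the carbonate group.

The step drawn here, read from left to right, is a hetero-Diels-Alder reaction of a diene with a heterodienophile.

Two bonds form, C6-C9 and C2-O5. In the drawing, C1-C3 rises to a double bond, C6-C1 drops to a single bond, C3-C2 drops to a single bond, and C9-O5 drops to a single bond. The transition state is endo, and its reacting atoms form a ring of six atoms.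

What should such a step cost? The forecaster reasoned that the strong carbon-oxygen pi bond would make a carbonyl a poor dienophile. It thought the new carbon-oxygen sigma bond would repay that bond poorly. It argued that the furan would have to give up its ring stabilisation. The forecaster argued that the bicyclic product would carry a cost of its own. It expected the new sigma bonds to push the other way, and it expected the retained enol ether to help. The forecaster concluded that the step would have to climb against these costs. It expected the reaction to end downhill through a near-cancellation of bond formation against those costs.

Now we need an energy, and one convention comes first: unless something else is named, an energy here is an electronic energy at ωB97M-V/def2-TZVP on geometries from B3LYP-D3(BJ)/def2-SVP in the gas phase and a barrier is counted from the separated molecules. The calculation gives a barrier of 21.6 kcal/mol at ωB97M-V/def2-TZVP//B3LYP-D3(BJ)/def2-SVP in the gas phase, in electronic energy, above the separated molecules. The blind forecast of 27.0 kcal/mol for the barrier in electronic energy above the separated molecules at ωB97M-V/def2-TZVP//B3LYP-D3(BJ)/def2-SVP in the gas phase lies 5.4 kcal/mol over the calculated value.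

Now we move the zero to the complex of the two partners. From that minimum the climb comes out as a barrier of 27.7 kcal/mol at ωB97M-V/def2-TZVP//B3LYP-D3(BJ)/def2-SVP in the gas phase, in electronic energy, above the complex of the two partners. We can also compare the two zeros on the geometry's own level. Counted from the complex of the two partners the barrier in electronic energy at B3LYP-D3(BJ)/def2-SVP in the gas phase is 8.7 kcal/mol higher than counted from the separated molecules. The depth of the complex is no sharp number here: in a double-zeta basis close partners borrow each other's basis functions, and that lowers both the complex and the transition state by a few kcal/mol against the separated molecules.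

Next we keep the geometries and change the method. With the saddle point and the minima on both sides kept as optimised at B3LYP-D3(BJ)/def2-SVP, the barrier in electronic energy above the separated molecules in the gas phase comes to 19.0 kcal/mol at B3LYP-D3(BJ)/def2-SVP, 21.3 kcal/mol at M06-2X/6-311+G(d,p), 18.2 kcal/mol at PBE0-D3(BJ)/def2-TZVP and 21.6 kcal/mol at ωB97M-V/def2-TZVP. Two of these we can set against the geometry's own level. From B3LYP-D3(BJ)/def2-SVP to M06-2X/6-311+G(d,p)//B3LYP-D3(BJ)/def2-SVP the barrier, counted from the separated molecules, rises by 2.3 kcal/mol; both barriers are in electronic energy in the gas phase. From B3LYP-D3(BJ)/def2-SVP to PBE0-D3(BJ)/def2-TZVP//B3LYP-D3(BJ)/def2-SVP the barrier, counted from the separated molecules, moves by 0.8 kcal/mol: the two values count as about the same; both barriers are in electronic energy in the gas phase.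

The board ends on where the step leads. The path has a 3.4 kcal/mol reaction energy at ωB97M-V/def2-TZVP//B3LYP-D3(BJ)/def2-SVP in the gas phase, in electronic energy, between the minima at the two ends of the path. The same path has a 9.7 kcal/mol reaction energy at B3LYP-D3(BJ)/def2-SVP in the gas phase, in electronic energy, between the minima at the two ends of the path. The step has a -5.0 kcal/mol reaction energy at ωB97M-V/def2-TZVP//B3LYP-D3(BJ)/def2-SVP in the gas phase, in electronic energy, between the separate, relaxed molecules of the two sides. The blind forecast of -7.0 kcal/mol for the reaction energy in electronic energy between the separate, relaxed molecules of the two sides at ωB97M-V/def2-TZVP//B3LYP-D3(BJ)/def2-SVP in the gas phase lies 2.0 kcal/mol under the calculated value and counts as a hit.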